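`CC(C)[C@@H]1[C@@H]([N+](=O)[O-])[C@H:4]2[CH:7]=[CH:3][C@@H:2]1[C:8](=O)[O:1]2`

A nitro group sits on the ring carbon next to C4, and an isopropyl group sits on the ring carbon next to C2, in the step `CC(C)[C@@H]1[C@@H]([N+](=O)[O-])[C@H:4]2[CH:7]=[CH:3][C@@H:2]1[C:8](=O)[O:1]2>>O=[C:8]=[O:1].CC(C)[C@@H]1[C@@H]([N+](=O)[O-])[CH:4]=[CH:7][CH:3]=[CH:2]1`. The step drawn here, read from left to right, is a retro-Diels-Alder loss of carbon dioxide from the bicyclic adduct of a 2-pyrone and an alkene. The reactant `CC(C)[C@@H]1[C@@H]([N+](=O)[O-])[C@H:4]2[CH:7]=[CH:3][C@@H:2]1[C:8](=O)[O:1]2` is a bicyclic lactone whose bridgehead carbons, C2 and C4, each bear one hydrogen and are linked by three bridges of two atoms each. Any two of these bridges make up a six-membered ring. One bridge is the carbon-carbon double bond C3-C7, with C3 attached to C2 and C7 attached to C4. Another is the lactone unit, in which the carbonyl carbon C8 is attached to C2, the ring oxygen O1 is attached to C4, and C8-O1 is drawn as a single bond. The third bridge consists of the two substituted saturated carbons. Two bonds break, C2-C8 and C4-O1, and the whole lactone bridge leaves as one molecule. The products are carbon dioxide `O=[C:8]=[O:1]` and the cyclohexadiene `CC(C)[C@H]1[CH:2]=[CH:3][CH:7]=[CH:4][C@@H]1[N+](=O)[O-]`. In the carbon dioxide, C8-O1 rises to a double bond. In the new diene, C2-C3 and C7-C4 each rise to a double bond, while C3-C7 drops to a single bond. C2 and C4 are stereocentres in the reactant and are alkene carbons in the diene, each with one hydrogen.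

Gas phase, electronic energies, barriers from the reactant at its lowest located minimum; the geometries come from B3LYP-D3(BJ)/def2-SVP. 32.3 kcal/mol at B3LYP-D3(BJ)/def2-SVP, 29.2 kcal/mol at B3LYP-D3(BJ)/def2-TZVP: this step's barrier moves by -3.1 kcal/mol between the two. Eight of ten of the 244 steps of its class computed alike show a move between -3.0 kcal/mol and -1.9 kcal/mol, with a median of -2.4 kcal/mol: this step lies under the lower end of that span. What to allow for on a next step of this class computed alike: 0.6 kcal/mol around the barrier at B3LYP-D3(BJ)/def2-SVP with the class's median added, as in eight of ten or more of these steps. Taken as it is, this step's barrier at B3LYP-D3(BJ)/def2-SVP misses the one at B3LYP-D3(BJ)/def2-TZVP by 3.1 kcal/mol; with the median added the sum reads 29.9 kcal/mol and misses by 0.7 kcal/mol: outside the allowance. This step belongs to the 244 steps counted. This step's barrier is better taken from ωB97M-V/def2-TZVP, which on the same geometries gives 39.3 kcal/mol.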